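The forecaster thought at once of a ring that opens by giving up carbon dioxide. The starting molecule is `O=[C:6]1[CH2:3][CH:2]=[CH:8][C@H:4](C(=O)C(F)(F)F)[O:5]1`, a six-membered lactone with one ring double bond and a trifluoroacetyl group on C4. The products are `O=[C:6]=[O:5]` and the diene `[CH2:3]=[CH:2]/[CH:8]=[CH:4]\C(=O)C(F)(F)F`. C3-C6 breaks and C4-O5 breaks. Between them lies the ring double bond, C2-C8, flanked by C3-C2 on one side and C8-C4 on the other.

How would the two cleavages share the work? The forecaster reasoned that the carbon-oxygen bond would tend to stretch further, since the oxygen could carry developing negative charge while C4 took on positive character. It reasoned further that the trifluoroacetyl group on C4 should work against such positive character. The forecaster concluded that the two breaking bonds should therefore be stretched to nearly even lengths, with the carbon-oxygen bond expected to be only slightly the longer one.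

How high would the climb be? The forecaster argued that two sigma bonds would have to be weakened before the new pi bonds could pay anything back, and it thought the trifluoroacetyl group would help neither cleavage. Its guessed barrier followed from that reasoning.

Where on the path would the saddle point sit? The forecaster expected the overall enthalpy change to be close to neutral, so it expected a transition state in the middle of the path.

Now the optimised geometry, whose saddle point has the trifluoroacetyl carbonyl group s-cis to the forming C8-C4 double bond. The carbon-carbon bond starts with C3-C6 at 1.52 Å at the reactant end of the path, and the saddle point has C3-C6 at 1.73 Å at the transition state. On this distance, the forecast of 2.15 Å for C3-C6 is 0.42 Å longer than the calculated value.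

The carbon-oxygen bond comes next. The calculation finds C4-O5 at 1.42 Å at the reactant end of the path and then C4-O5 at 2.20 Å at the transition state. The forecast of 2.20 Å for C4-O5 is exactly the calculated value and counts as a hit. The two breaking bonds, however, are less even in length than the forecaster expected.

How far has each bond come in electronic terms? A word on the measure: bond orders are Wiberg bond orders in the IAO basis and charges are IAO charges, at B3LYP-D3(BJ)/def2-SVP. By that measure C3-C6 stands at 32% of its change in bond order at the transition state, while C4-O5 stands at 73% of its change in bond order. The comparison between them is direct: the bond order of C4-O5 at the transition state, 0.26, is smaller than that of C3-C6, 0.66. The bonds that change only in order show a C3-C2 bond order of 1.27 at the transition state, a C8-C4 bond order of 1.46 and a C2-C8 bond order of 1.44. The departing fragment has an O5-C6 bond order of 1.44. The measure of evenness comes out as a synchronicity of 0.61 at the transition state, and the path has a single stage.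

What does the averaged progress say about the place of the saddle point? In the computed bond orders the two breaking bonds have made 52% of their change in bond order on average at the transition state. As to position, the blind forecast that the transition state would be central holds: the saddle point is central.

The energies remain, and their convention is this: unless something else is named, an energy here is an enthalpy at ωB97M-V/def2-TZVP on geometries from B3LYP-D3(BJ)/def2-SVP in the gas phase, and a barrier is counted from the minimum at the reactant end of the path. Between the two ends the calculation gives a reaction energy in enthalpy between the minima at the two ends of the path at ωB97M-V/def2-TZVP//B3LYP-D3(BJ)/def2-SVP in the gas phase that comes to -2.9 kcal/mol. Across the functionals tried, the barrier in enthalpy above the minimum at the reactant end of the path in the gas phase, always with the saddle point and the minima on both sides as optimised at B3LYP-D3(BJ)/def2-SVP, comes to 39.6 kcal/mol at B3LYP-D3(BJ)/def2-SVP, 37.5 kcal/mol at B3LYP-D3(BJ)/def2-TZVP, 43.5 kcal/mol at PBE0-D3(BJ)/def2-TZVP, 45.3 kcal/mol at ωB97X-D/6-311+G(d,p) and 47.8 kcal/mol at ωB97M-V/def2-TZVP. For the height of the climb, the blind forecast of 37.0 kcal/mol for the barrier in enthalpy above the minimum at the reactant end of the path at ωB97M-V/def2-TZVP//B3LYP-D3(BJ)/def2-SVP in the gas phase lies 10.8 kcal/mol under the calculated value.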